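Let us put the step on the board: `C[C@@H:6]([O:8]O)[C@H:5](O)[C:9](N)=O>>C/[CH:6]=[CH:5]\O.N[C:9](=O)[O:8]O`. The forecaster thought of a concerted four-center group transfer the moment these structures went up.

Before we follow that thought, let us read the drawing. On the left, C5 carries a hydroxyl group and the amide carbon C9, and its neighbour C6 carries a methyl group and the peroxide oxygen O8. On the right, C9 is bonded to O8, and C5 and C6 are the two carbons of the enol double bond. So C9-O8 forms, C5-C9 breaks, C6-O8 breaks, and C5-C6 rises to a double bond. The hydroxyl group stays on C5, the methyl group stays on C6, the amide nitrogen and the carbonyl oxygen stay on C9, and O8 keeps its outer oxygen with its hydrogen. No hydrogen moves in this step. The four atoms C5, C6, O8 and C9 make up the ring of the transition state.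

Now back to the forecaster. It reasoned that so tight a four-membered transition state should be costly in its geometry, and that an all-suprafacial exchange of two bonds should be electronically unfavorable. The polar substituents were expected to soften this somewhat. The hydroxyl on C5 could donate density into the developing double bond, the weak oxygen-oxygen bond should make O8 a willing partner, and the amide carbonyl could accept density at C9. Even so, the forecaster reasoned that a strong carbon-carbon bond and a carbon-oxygen bond would break at once, and it concluded that the barrier should stand above typical pericyclic values.

The forecaster thought that one carbon-carbon and one carbon-oxygen bond would be traded for a carbon-oxygen bond plus a pi bond, and it judged the step roughly balanced in energy. A near-thermoneutral and strongly synchronous four-center process should have its transition state near the middle of the path, and the forecaster concluded that the position would be central. Both breaking bonds would be considerably stretched there. The forecaster expected C5-C9 to be the longer of the two because a carbon-carbon bond would start out longer, and it expected C6-O8 to be slightly shorter than that.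

Now let us go through the calculation item by item, beginning with the energy. We need the convention on the board: barriers are counted from the minimum at the reactant end of the path; unless something else is named they are given in electronic energy, in the gas phase, at M06-2X/def2-TZVP//B3LYP-D3(BJ)/def2-SVP.

How high is the step? The calculation gives a barrier in electronic energy above the minimum at the reactant end of the path at M06-2X/def2-TZVP//B3LYP-D3(BJ)/def2-SVP in the gas phase that comes to 68.3 kcal/mol. The blind forecast of 48.0 kcal/mol for the barrier in electronic energy above the minimum at the reactant end of the path at M06-2X/def2-TZVP//B3LYP-D3(BJ)/def2-SVP in the gas phase lies 20.3 kcal/mol under the calculated value. The step as drawn carries a 4.0 kcal/mol reaction energy in electronic energy between the minima at the two ends of the path at M06-2X/def2-TZVP//B3LYP-D3(BJ)/def2-SVP in the gas phase.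

Next come the two bonds that break, one at a time, and we start with the carbon-carbon bond. The optimised structures have C5-C9 measuring 1.54 Å at the reactant end of the path and C5-C9 measuring 1.89 Å at the transition state. The forecast of 2.08 Å for C5-C9 is 0.19 Å longer than the calculated value.

And the carbon-oxygen bond that breaks? In the calculation we find C6-O8 measuring 1.42 Å at the reactant end of the path and C6-O8 measuring 2.04 Å at the transition state. The forecast of 1.95 Å for C6-O8 is 0.09 Å shorter than the calculated value and counts as a hit. But the guess that C5-C9 would be the longer of the two breaking bonds at the transition state does not hold. The forming bond enters with C9-O8 measuring 1.58 Å and ends with C9-O8 measuring 1.35 Å at the product end of the path.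

How far has each bond travelled? For that we need a common scale: bond orders are Wiberg bond orders in the IAO basis and charges are IAO charges, at B3LYP-D3(BJ)/def2-SVP. The computed structure has a C9-O8 bond order of 0.67 at the transition state, a C5-C9 bond order of 0.50 and a C6-O8 bond order of 0.28. The link between the two enol carbons shows a C5-C6 bond order of 1.26. The bond order of C5-C9 at the transition state, 0.50, is larger than that of C6-O8, 0.28.

Let us write those as progress along each bond's own route. C9-O8 has covered 63% of the way to its product bond order at the transition state; C5-C9 has covered 46% of the way to its product bond order; C6-O8 has covered 71% of the way to its product bond order. C6-O8 is further along than C5-C9 at the transition state, and at the transition state, C5-C9 is less advanced than C9-O8. The path has a single stage, and the three forming and breaking bonds have made 60% of their change in bond order on average at the transition state. On the position along the path, the blind forecast that the transition state would be central holds: the saddle point is central.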